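Let us start with what stands on the board. The reactant is `[H]/N=C(/N)CC(=O)OC`, and with labels it is `[H]/[N:7]=[C:5](/N)C[C:4](=O)[O:9]C`. C5 carries an amino group and a double bond to N7, and N7 carries one hydrogen. A methylene group links C5 to C4. C4 is the carbon of the ester group, with its carbonyl oxygen and the methoxy oxygen O9. The product is `C[O:9][NH:7][C:5]1(N)C[C:4]1=O`.

Now the bonds. C4-C5 forms, and with the methylene carbon between them a ring of three carbons closes. O9-N7 forms, so the methoxy group ends on nitrogen. C4-O9 breaks. C5-N7 drops to a single bond. The four reacting atoms C4, C5, N7 and O9 make a ring of four atoms at the transition state.

What would one expect from these drawings alone? The forecaster reasoned that the reactant holds two delocalised groups that would both be given up. The forecaster judged that the product should lie high in energy, and it reasoned that the transition state would therefore come late. On the sequence, the forecaster pictured C5 bonding to C4 at the outset, and it thought that the methoxy oxygen would let go only afterwards and then be caught by N7. The forecaster concluded that ring closure and oxygen transfer would occupy distinct phases, so that the path should show two stages through one transition state. The barrier was expected to be very high.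

We need our conventions on the board now: what follows is electronic energy at B3LYP-D3(BJ)/def2-SVP in the gas phase wherever nothing else is named, with each barrier counted from the minimum at the reactant end of the path. Also, bond orders are Wiberg bond orders in the IAO basis and charges are IAO charges.

We walk the path from the reactant end and watch the three distances in the four-membered ring. 26% into the stretch of the path in which the bonds change, the electronic energy at B3LYP-D3(BJ)/def2-SVP in the gas phase stands at 70.9 kcal/mol above the minimum at the reactant end of the path; C4-C5 is 2.02 Å long (bond order 0.09), O9-N7 is 2.20 Å long (0.03), C4-O9 is 1.68 Å long (0.77).

Where does the top lie? The calculation gives it plainly: the transition state comes at 67% of the stretch of the path in which the bonds change. On the position: the blind forecast that the transition state would be late holds: judged by how far the bond changes have come, the transition state is late. At the top the calculation gives a barrier of 124.9 kcal/mol in electronic energy above the minimum at the reactant end of the path at B3LYP-D3(BJ)/def2-SVP in the gas phase. On the same geometries the calculation gives a barrier of 131.5 kcal/mol in electronic energy above the minimum at the reactant end of the path at ωB97M-V/def2-TZVP//B3LYP-D3(BJ)/def2-SVP in the gas phase. As to the height, the blind forecast of 70.0 kcal/mol for the barrier in electronic energy above the minimum at the reactant end of the path at B3LYP-D3(BJ)/def2-SVP in the gas phase came out 54.9 kcal/mol too low.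

Beyond the top we look at the same three distances again, close to the product end. 98% into the stretch of the path in which the bonds change, the electronic energy at B3LYP-D3(BJ)/def2-SVP in the gas phase stands at 106.8 kcal/mol above the minimum at the reactant end of the path; C4-C5 is 1.48 Å long (bond order 0.88), O9-N7 is 1.50 Å long (0.93), C4-O9 is 2.15 Å long (0.12).

That leaves two questions about how the bond changes are spread over the path. On the sequence: the blind forecast that C4-C5 would change before O9-N7 along the path meets numbers that point both ways: the bond orders put C4-C5 slightly ahead early on and O9-N7 slightly ahead close to the product end, and neither leads by enough on every measure for a firm call. On the form of the path: the forecast that the path would run in two stages does not hold: the path runs in one stage.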